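Question: in the step `O=[S@@:5](c1ccccc1)[O:3][CH2:2][C:9](C(F)F)=[CH2:6]>>O=[S:5](c1ccccc1)([CH2:6][C:9](C(F)F)=[CH2:2])=[O:3]`, which bonds change, in what sequence, and how high is the barrier?

S5 carries a phenyl group, a doubly bonded oxygen and O3. O3 is joined to the methylene carbon C2, C2 is joined to C9, and C9 carries a difluoromethyl group and a double bond to the methylene end C6. The step drawn here, read from left to right, is a [2,3] rearrangement of an allyl sulfinate to an allyl sulfone. One bond forms, C6-S5, and one breaks, C2-O3. The drawn double bond moves along the carbon chain: C6-C9 drops to a single bond and C9-C2 rises to a double bond. O3-S5 rises to a double bond as well. The phenyl group and the other oxygen stay on S5, and the difluoromethyl group stays on C9. At the transition state S5, O3, C2, C9 and C6 form a ring of five atoms.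

How far apart are the atoms of the two reacting bonds at that point? The optimised transition state has a single imaginary frequency of 343i cm-1 and shows C6-S5 at 2.49 Å and C2-O3 at 2.02 Å at the transition state. For comparison, the bond that breaks begins with a C2-O3 distance of 1.43 Å at the reactant end of the path, and the new bond ends with a C6-S5 distance of 1.84 Å at the product end of the path.

How far has each bond come? Here bond orders are Wiberg bond orders in the IAO basis and charges are IAO charges, at B3LYP-D3(BJ)/def2-SVP. C2-O3 has made 59% of its change in bond order at the transition state, and C6-S5 has made 33% of its change in bond order. C2-O3 is further along than C6-S5 at the transition state. As for the sequence, along the path C2-O3 changes before C6-S5, and the path has a single stage. The two forming and breaking bonds have made 46% of their change in bond order on average at the transition state, and the saddle point is central.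

What do the three bonds of the shifting framework look like at this point? The carbon chain shows a bond order of 1.39 for C9-C2 at the transition state and a bond order of 1.47 for C6-C9, and the sulfur link shows a bond order of 1.00 for O3-S5.

What happens to the charges on the two atoms of that link as the carbon-oxygen bond stretches? The calculation sets a charge of -0.57 e on O3 at the reactant end of the path beside a charge of -0.74 e on O3 at the transition state. Sulfur carries a charge of 1.23 e on S5 at the reactant end of the path and a charge of 1.45 e on S5 at the transition state.

How high is the step, and where does it end? Unless something else is named, an energy here is an electronic energy at ωB97M-V/def2-TZVP on geometries from B3LYP-D3(BJ)/def2-SVP in the gas phase and a barrier is counted from the minimum at the reactant end of the path. For the climb to the saddle point, the calculation gives a barrier of 35.8 kcal/mol at ωB97M-V/def2-TZVP//B3LYP-D3(BJ)/def2-SVP in the gas phase, in electronic energy, above the minimum at the reactant end of the path. The step ends with a reaction energy of -11.9 kcal/mol at ωB97M-V/def2-TZVP//B3LYP-D3(BJ)/def2-SVP in the gas phase, in electronic energy, between the minima at the two ends of the path.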